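`N#Cc1ccc([C@@H:5]2[CH:7]=[CH:3][CH2:9][C:1](=O)[O:4]2)cc1`

Two bonds have to break in this step: C9-C1, which ties the methylene carbon to the carbonyl carbon, and C5-O4, which ties the ring oxygen to the carbon that bears the cyanophenyl group. The starting lactone `N#Cc1ccc([C@@H]2C=CCC(=O)O2)cc1` is a six-membered ring as drawn, with the labels `N#Cc1ccc([C@@H:5]2[CH:7]=[CH:3][CH2:9][C:1](=O)[O:4]2)cc1`. Once both bonds are gone, C1 and O4 leave as `O=[C:1]=[O:4]`, and O4-C1 rises to a double bond. In the carbon chain that remains, C9-C3 rises to a double bond, C7-C5 rises to a double bond, and C3-C7 drops to a single bond, so the product is the diene `C=C/C=C/c1ccc(C#N)cc1`. No new bond forms between atoms that were unbonded; the whole step is a reshuffling of six bonds around the ring.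

What does such a fragmentation cost, and what does it give back? How far does the answer depend on the level at which the energy is evaluated? The convention comes next: the level is B3LYP-D3(BJ)/def2-SVP in the gas phase and the energies are given in electronic energy, unless something else is named; a barrier is counted from the reactant at its lowest located minimum. The saddle point and the minima on both sides were optimised at that level, and all other levels are single points on those structures. For the climb to the saddle point the calculation gives a 32.2 kcal/mol barrier in electronic energy above the reactant at its lowest located minimum at B3LYP-D3(BJ)/def2-SVP in the gas phase. The balance of the step is a -4.7 kcal/mol reaction energy in electronic energy between the separate, relaxed molecules of the two sides at B3LYP-D3(BJ)/def2-SVP in the gas phase.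

What is the share of the dispersion term? Here, at B3LYP-D3(BJ)/def2-SVP, in electronic energy, the D3(BJ) dispersion term moves the barrier, counted from the reactant at its lowest located minimum, by 0.1 kcal/mol, which counts as about the same. With the term left out, the energy of the step is a -10.4 kcal/mol reaction energy in electronic energy between the separate, relaxed molecules of the two sides at B3LYP/def2-SVP//B3LYP-D3(BJ)/def2-SVP in the gas phase.

Next comes the level with the hybrid of another family, where going from B3LYP-D3(BJ)/def2-SVP to PBE0-D3(BJ)/def2-TZVP//B3LYP-D3(BJ)/def2-SVP, in electronic energy in the gas phase, raises the barrier, counted from the reactant at its lowest located minimum, by 2.8 kcal/mol. For the range-separated level, going from B3LYP-D3(BJ)/def2-SVP to ωB97X-D/def2-TZVP//B3LYP-D3(BJ)/def2-SVP, in electronic energy in the gas phase, raises the barrier, counted from the reactant at its lowest located minimum, by 5.7 kcal/mol. Two further levels share a functional and differ in basis set. With the one, going from B3LYP-D3(BJ)/def2-SVP to M06-2X/6-31G(d)//B3LYP-D3(BJ)/def2-SVP, in electronic energy in the gas phase, raises the barrier, counted from the reactant at its lowest located minimum, by 10.4 kcal/mol, and the step comes out with a 2.2 kcal/mol reaction energy in electronic energy between the separate, relaxed molecules of the two sides at M06-2X/6-31G(d)//B3LYP-D3(BJ)/def2-SVP in the gas phase. With the other, going from B3LYP-D3(BJ)/def2-SVP to M06-2X/6-311+G(d,p)//B3LYP-D3(BJ)/def2-SVP, in electronic energy in the gas phase, raises the barrier, counted from the reactant at its lowest located minimum, by 7.7 kcal/mol, beside a -2.8 kcal/mol reaction energy in electronic energy between the separate, relaxed molecules of the two sides at M06-2X/6-311+G(d,p)//B3LYP-D3(BJ)/def2-SVP in the gas phase. Set side by side for this one saddle point, the barrier in electronic energy above the reactant at its lowest located minimum in the gas phase, always with the saddle point and the minima on both sides as optimised at B3LYP-D3(BJ)/def2-SVP, comes to 32.2 kcal/mol at B3LYP-D3(BJ)/def2-SVP, 32.3 kcal/mol at B3LYP/def2-SVP, 39.9 kcal/mol at M06-2X/6-311+G(d,p), 42.5 kcal/mol at M06-2X/6-31G(d), 34.9 kcal/mol at PBE0-D3(BJ)/def2-TZVP and 37.9 kcal/mol at ωB97X-D/def2-TZVP.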